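In `C/[N+:10]([CH2-:2])=[CH:7]/[C:3](C)=[O:8]` the nitrogen N10 carries a formal positive charge and a methyl group, and it stands between two carbon ends. One end is the methylene carbon C2, drawn with the formal negative charge. The other end is C7, which bears one hydrogen and the acetyl group through C3, whose oxygen is O8. The second molecule, `C[C:1]#[CH:6]`, is an alkyne with a methyl group on C1 and a hydrogen on C6. In the product `C[N:10]1[CH2:2][C:1](C)=[CH:6][C@H:7]1[C:3](C)=[O:8]` the three atoms C2, N10 and C7 are joined to C1 and C6 in a five-membered ring. Two bonds form: C7-C6 is a new bond and C2-C1 is a new bond. The methyl-bearing alkyne carbon thus ends up next to the methylene group, and the alkyne carbon with the hydrogen ends up next to the carbon that holds the acetyl group. The triple bond C6-C1 drops to a double bond inside the ring, and the double bond N10-C7 drops to a single bond. The saddle point located for this step has the carbonyl group C3-O8 turned s-cis to the reacting N10-C7 bond, and its geometry, like those of the minima on both sides, was optimised at B3LYP-D3(BJ)/def2-SVP in the gas phase.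

How high is the barrier on these geometries, and how far does the number depend on the level that evaluates them? A convention comes before any energy: barriers are counted from the separated molecules; unless something else is named they are given in electronic energy, in the gas phase, at B3LYP-D3(BJ)/def2-SVP. The optimisation level itself yields a barrier in electronic energy above the separated molecules at B3LYP-D3(BJ)/def2-SVP in the gas phase that comes to 5.4 kcal/mol. A single-point evaluation then gives a barrier in electronic energy above the separated molecules at B3LYP/6-31G(d)//B3LYP-D3(BJ)/def2-SVP in the gas phase that comes to 12.1 kcal/mol. With the triple-zeta basis the calculation finds a barrier in electronic energy above the separated molecules at B3LYP-D3(BJ)/def2-TZVP//B3LYP-D3(BJ)/def2-SVP in the gas phase that comes to 8.2 kcal/mol. The next level returns a barrier in electronic energy above the separated molecules at PBE0-D3(BJ)/def2-SVP//B3LYP-D3(BJ)/def2-SVP in the gas phase that comes to 4.1 kcal/mol. The remaining level has a barrier in electronic energy above the separated molecules at ωB97X-D/6-311+G(d,p)//B3LYP-D3(BJ)/def2-SVP in the gas phase that comes to 9.0 kcal/mol.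

What does each level make of the energy of the whole step? At the geometry's own level the ring closure shows a reaction energy in electronic energy between the separate, relaxed molecules of the two sides at B3LYP-D3(BJ)/def2-SVP in the gas phase that comes to -67.4 kcal/mol. The single points provide a reaction energy in electronic energy between the separate, relaxed molecules of the two sides at B3LYP/6-31G(d)//B3LYP-D3(BJ)/def2-SVP in the gas phase that comes to -63.1 kcal/mol and a reaction energy in electronic energy between the separate, relaxed molecules of the two sides at B3LYP-D3(BJ)/def2-TZVP//B3LYP-D3(BJ)/def2-SVP in the gas phase that comes to -60.5 kcal/mol. The other two levels provide a reaction energy in electronic energy between the separate, relaxed molecules of the two sides at PBE0-D3(BJ)/def2-SVP//B3LYP-D3(BJ)/def2-SVP in the gas phase that comes to -77.4 kcal/mol and a reaction energy in electronic energy between the separate, relaxed molecules of the two sides at ωB97X-D/6-311+G(d,p)//B3LYP-D3(BJ)/def2-SVP in the gas phase that comes to -70.9 kcal/mol.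

The shifts of the barrier are taken in the same order of levels. Set against B3LYP-D3(BJ)/def2-SVP, B3LYP/6-31G(d)//B3LYP-D3(BJ)/def2-SVP raises the barrier, counted from the separated molecules, by 6.7 kcal/mol, both in electronic energy in the gas phase. Set against B3LYP-D3(BJ)/def2-SVP, B3LYP-D3(BJ)/def2-TZVP//B3LYP-D3(BJ)/def2-SVP raises the barrier, counted from the separated molecules, by 2.8 kcal/mol, both in electronic energy in the gas phase. Set against B3LYP-D3(BJ)/def2-SVP, PBE0-D3(BJ)/def2-SVP//B3LYP-D3(BJ)/def2-SVP lowers the barrier, counted from the separated molecules, by 1.3 kcal/mol, both in electronic energy in the gas phase. Set against B3LYP-D3(BJ)/def2-SVP, ωB97X-D/6-311+G(d,p)//B3LYP-D3(BJ)/def2-SVP raises the barrier, counted from the separated molecules, by 3.6 kcal/mol, both in electronic energy in the gas phase.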